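`CC(C)[C:1](C)=[C:3]=O.COC[CH:9]=[O:6]>>COC[C@@H:9]1[C@@:1](C)(C(C)C)[C:3](=O)[O:6]1`

`CC(C)[C:1](C)=[C:3]=O.C[CH:9]=[O:6]>>CC(C)[C@@:1]1(C)[C:3](=O)[O:6][C@@H:9]1C`

As drawn, from left to right, either reaction is a [2+2] cycloaddition of a ketene with a carbonyl compound to a beta-lactone.

The two structures differ at a single site: the group on C9 is methoxymethyl in the methoxymethyl member and methyl in the methyl member. C9 is the aldehyde carbon in each member, bearing a hydrogen and double-bonded to O6, so the varied group stands directly on a reacting atom. In the methoxymethyl member, a methylene carbon links C9 to the ether oxygen, which carries a methyl group. Both members share the other partner, a ketene in which C1 carries a methyl and an isopropyl group and is double-bonded to C3, while C3 is double-bonded to its own oxygen. In each reaction, C1-C9 forms and C3-O6 forms. C1-C3 drops to a single bond, and C9-O6 drops to a single bond. Each product contains a four-membered ring of C1, C3, O6 and C9, with the oxygen on C3 remaining outside the ring as a carbonyl oxygen. In that ring, C1 retains its methyl and isopropyl groups, and C9 retains its hydrogen and the varied group. Each product is drawn as a single stereoisomer, with stereocentres at C1 and C9.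

Every barrier below is an electronic energy in the gas phase; each structure is the one optimised at B3LYP-D3(BJ)/def2-SVP, whatever the level of its energy; which barrier is the lower is said only for gaps over 1.0 kcal/mol; both members' barriers are counted from the separated molecules.

The methoxymethyl member's barrier stands at 28.6 kcal/mol and the methyl member's at 27.8 kcal/mol at B3LYP/def2-SVP, a gap of 0.8 kcal/mol: too close to call.

At B3LYP-D3(BJ)/def2-SVP, the methoxymethyl member has a barrier of 20.2 kcal/mol and the methyl member one of 21.5 kcal/mol; the methoxymethyl member's is the lower by 1.3 kcal/mol.

From B3LYP/def2-SVP to B3LYP-D3(BJ)/def2-SVP the methoxymethyl member's barrier moves by -8.4 kcal/mol and the methyl member's by -6.3 kcal/mol; with its sign, as the methyl member's barrier less the methoxymethyl member's, the gap reads -0.8 kcal/mol and then +1.3 kcal/mol: a move of 2.1 kcal/mol.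

For the 461 pairs counted in this class, which 357 reactions make up, the same change of level moves a barrier by 5.6 kcal/mol in the median and a pair's gap by 0.7 kcal/mol, sizes without sign; eight of ten gaps move by 1.4 kcal/mol or less; of the 356 pairs whose gap is called at B3LYP/def2-SVP, the order at B3LYP-D3(BJ)/def2-SVP is the same in 318, the reverse in 1 and too close to call in 37; this pair is one of those counted.

Turning to a further pair of the class, take the gap at B3LYP/def2-SVP as the estimate of the gap at B3LYP-D3(BJ)/def2-SVP, usually to within 1.4 kcal/mol; the barriers themselves move at least twice as far: 5.6 kcal/mol in the median against 0.7 kcal/mol; how true either level is lies outside these numbers.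

Worked on this pair: a move of 2.1 kcal/mol, beyond the allowance of 1.4 kcal/mol; the order of the two is too close to call at B3LYP/def2-SVP and called at B3LYP-D3(BJ)/def2-SVP, with the methoxymethyl member the lower.

How often such an estimate holds was counted on some computed cases of the class; for further cases it may hold less often.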